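The question is how high the barrier of the step `COC(=O)[C:5]#[N+:4][N-:1]C.CC(C)[C:9]#[CH:7]>>COC(=O)[c:5]1[n:4][n:1](C)[cH:7][c:9]1C(C)C` stands, how long its two forming bonds are at the transition state, and where on the path that transition state lies.

The forecaster had the drawn structures and the bonds that change in front of it, and it had none of the numbers of the calculation. The step drawn here, read from left to right, is a 1,3-dipolar cycloaddition of a nitrile imine to an alkyne. Partner A is `C[N-:1][N+:4]#[C:5]C(=O)OC`, which bears N1, N4 and C5, and partner B is `[CH:7]#[C:9]C(C)C`, which bears C7 and C9. In partner A the carbon C5 carries the ester group, N1 carries a methyl group, and N4 links the two. In partner B the internal carbon C9 bears an isopropyl group, and the terminal carbon C7 bears a hydrogen. Two bonds form, C5-C9 and N1-C7, and a ring of five atoms closes.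

The forecaster reasoned that the ester group would pull electron density out of partner A. It expected partner B to be weakly electron-rich through its alkyl group. The forecaster concluded that the filled orbital of the alkyne would mainly meet the empty orbital of partner A. It thought that the larger coefficient of that empty orbital would lie on C5. It thought that the larger coefficient of the filled orbital would lie on C7. The pairing of C5 with C9 and of N1 with C7 should therefore match these preferences poorly. This pairing should also force the ester group and the isopropyl group toward each other at C5-C9. The forecaster reasoned that both effects would raise the barrier relative to the opposite pairing. It expected the contact between the two groups to push C5-C9 outward somewhat; it still expected N1-C7 to be a little longer. The forecaster pictured both forming bonds as still stretched and the ring as far from planar. It concluded that the transition state would be central.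

Now the calculation. The setting, unless another is named: free energy (harmonic, 1 M), ωB97M-V/def2-TZVP//B3LYP-D3(BJ)/def2-SVP, the gas phase, with a barrier measured from the complex of the two partners. The path runs in one stage. The two ends of that path are separated by a reaction energy of -99.6 kcal/mol in free energy (harmonic, 1 M) between the minima at the two ends of the path at ωB97M-V/def2-TZVP//B3LYP-D3(BJ)/def2-SVP in the gas phase. The climb out of the complex comes to a 15.4 kcal/mol barrier in free energy (harmonic, 1 M) above the complex of the two partners at ωB97M-V/def2-TZVP//B3LYP-D3(BJ)/def2-SVP in the gas phase. The blind forecast of 22.5 kcal/mol for the barrier in free energy (harmonic, 1 M) above the complex of the two partners at ωB97M-V/def2-TZVP//B3LYP-D3(BJ)/def2-SVP in the gas phase was 7.1 kcal/mol too high.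

Next come the two new bonds, starting from where they end up. The finished ring has C5-C9 at 1.43 Å at the product end of the path and N1-C7 at 1.37 Å. The saddle point has C5-C9 at 2.37 Å at the transition state. The forecast of 2.20 Å for C5-C9 was 0.17 Å too short. The same structure has N1-C7 at 2.39 Å. The forecast of 2.35 Å for N1-C7 was 0.04 Å too short, which counts as a hit.

There remains the place of the transition state on the path. Bond orders are Wiberg bond orders in the IAO basis and charges are IAO charges, at B3LYP-D3(BJ)/def2-SVP. The two new bonds carry a C5-C9 bond order of 0.22 at the transition state and an N1-C7 bond order of 0.19. Inside the partners the same structure has an N4-N1 bond order of 1.53, a C5-N4 bond order of 1.99 and a C9-C7 bond order of 2.64. Counted as progress, C5-C9 stands at 17% of its change in bond order, and N1-C7 stands at 15% of its change in bond order. The two forming bonds have made 16% of their change in bond order on average. The blind forecast that the transition state would be central does not hold: the transition state is early.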